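The reactant `CCO/C=N/C` carries an ethyl group on oxygen. With labels it reads `C/N=C/[O:4][CH2:1][CH3:6]`. C1 is the methylene carbon of that ethyl group. It is bonded to O4, to the methyl carbon C6 and to the hydrogen H1. On the other side of O4 sits a carbon doubly bonded to a nitrogen that bears a methyl group.

What must happen to reach the products? The products are `C/N=C/[O+:4]=[CH-:1]` and methane, `[CH4:6]`. C6-C1 breaks and C1-H1 breaks, while C6-H1 forms. C1, C6 and H1 make up a ring of three atoms at the transition state. In the drawn product C1-O4 rises to a double bond, with a positive formal charge on O4 and a negative one on C1.

What would one expect from the structures alone? The forecaster reasoned that two strong bonds are traded for one new bond and a carbon left with two bonds. It reasoned that the lone pair on O4 would support that carbon. The step should still cost a great deal of energy in the forecaster's view. The forecaster concluded that the transition state would lie late. The barrier was expected to be the cost of the reaction plus an increment for the reverse insertion.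

On the sequence the forecaster thought of the reverse process. There the hydrogen should bridge at the start and the bond between the carbons should close at the end. Run forward, the methyl carbon was expected to pull away from C1 before the hydrogen crosses over. The forecaster inferred that the path would run in two stages.

Two conventions are needed for following the path. For the energies, barriers are counted from the minimum at the reactant end of the path; unless something else is named they are given in electronic energy, in the gas phase, at B3LYP-D3(BJ)/def2-SVP. For the bonding, the bond orders are of Wiberg's kind, in the IAO basis and the charges are IAO charges.

Where do the three atoms stand near the start of the stretch? The thing to look at is the distance from the methyl carbon to its two partners: 7% into the stretch of the path in which the bonds change, the electronic energy at B3LYP-D3(BJ)/def2-SVP in the gas phase stands at 67.0 kcal/mol above the minimum at the reactant end of the path; C6-H1 is 1.94 Å long (bond order 0.02), C1-H1 is 1.09 Å long (0.91), C6-C1 is 2.15 Å long (0.86).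

How high is the top? The calculation gives a 91.1 kcal/mol barrier in electronic energy above the minimum at the reactant end of the path at B3LYP-D3(BJ)/def2-SVP in the gas phase. With the second functional on the same geometry it gives a 93.6 kcal/mol barrier in electronic energy above the minimum at the reactant end of the path at ωB97M-V/def2-TZVP//B3LYP-D3(BJ)/def2-SVP in the gas phase. On the height: the blind forecast of 82.0 kcal/mol for the barrier in electronic energy above the minimum at the reactant end of the path at B3LYP-D3(BJ)/def2-SVP in the gas phase came out 9.1 kcal/mol too low.

Where does that top lie? By the calculation, the transition state comes at 35% of the stretch of the path in which the bonds change. On the position: the blind forecast that the transition state would be late does not hold: judged by how far the bond changes have come, the transition state is central.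

Do the three bonds change one by one? The calculation places each midpoint on the path: C6-C1 reaches half of its change at 35% of the stretch of the path in which the bonds change, C1-H1 reaches half of its change at 37% of that stretch, and C6-H1 reaches half of its change at 38% of that stretch. On the sequence: the blind forecast that C6-C1 would change before C6-H1 along the path stays open: the calculation does not settle it. On the form of the profile: the forecast that the path would run in two stages does not hold: the path has a single stage.

What does the system look like toward the product end? Here the hydrogen and its two carbon neighbours are again the atoms to watch: 76% into the stretch of the path in which the bonds change, the electronic energy at B3LYP-D3(BJ)/def2-SVP in the gas phase stands at 85.3 kcal/mol above the minimum at the reactant end of the path; C6-H1 is 1.12 Å long (bond order 0.83), C1-H1 is 1.74 Å long (0.13), C6-C1 is 2.61 Å long (0.14).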